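A: The forecaster saw the drawn structures, `C[CH2:1][CH:8](C)[NH:7][N:6]=[O:3]` going to `C[CH-]/[NH+]=N\OCC`, the list of changing bonds, the level and the medium. It saw no energy and no geometry from the calculation.

B: What can anyone read off the drawing?

A: The ethyl carbon C1 is bonded to C8 on the left and to the nitroso oxygen O3 on the right. C8-C1 breaks and C1-O3 forms. No hydrogen changes place. The reacting atoms C1, C8, N7, N6 and O3 make a ring of five atoms. The product is drawn with a negative formal charge on C8 and a positive one on N7.

B: How did the forecaster reason toward a barrier?

A: The forecaster reasoned that a saturated carbon would migrate only reluctantly, since it would have to bond to two centres at once. It thought a five-membered cyclic arrangement would suit that poorly. The forecaster judged that the charge-separated product should lie high above the neutral starting material. A very large barrier was therefore expected.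

B: And the position of the transition state?

A: The forecaster argued that a high-lying product should pull the transition state toward it. It expected a late one, with charge separation already developed.

B: The two distances?

A: The forecaster pictured the breaking bond as somewhat longer than the forming one. It reasoned that the developing carbanion on C8 would let the old bond stretch further than the new one had contracted.

B: Then the calculation. Geometry to begin with.

A: The saddle point found by the calculation shows C1-O3 at 2.10 Å and C8-C1 at 2.58 Å at the transition state, with a single imaginary frequency of 377i cm-1. A convention on bonding: by bond order is meant the Wiberg bond order in the IAO basis, by charge the IAO charge, at B3LYP-D3(BJ)/def2-SVP. With that, C8-C1 has made 65% of its change in bond order at the transition state, and C1-O3 has made 43% of its change in bond order.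

B: Does the path have any intermediate stop?

A: The path has a single stage.

B: What of the charge on C8?

A: The calculation gives -0.01 e on C8 at the reactant end of the path and -0.10 e on C8 at the transition state.

B: Now energies. State the convention.

A: Energies are given in electronic energy at ωB97M-V/def2-TZVP//B3LYP-D3(BJ)/def2-SVP in the gas phase, unless something else is named, and a barrier is counted from the minimum at the reactant end of the path. The calculation gives a barrier of 79.2 kcal/mol in electronic energy above the minimum at the reactant end of the path at ωB97M-V/def2-TZVP//B3LYP-D3(BJ)/def2-SVP in the gas phase. For the whole step it gives a reaction energy of 39.5 kcal/mol in electronic energy between the minima at the two ends of the path at ωB97M-V/def2-TZVP//B3LYP-D3(BJ)/def2-SVP in the gas phase.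

B: Item by item, then. The barrier?

A: On the barrier: the blind forecast of 70.0 kcal/mol for the barrier in electronic energy above the minimum at the reactant end of the path at ωB97M-V/def2-TZVP//B3LYP-D3(BJ)/def2-SVP in the gas phase came out 9.2 kcal/mol too low.

B: The position?

A: On average the two forming and breaking bonds stand at 54% of their change in bond order at the transition state. On the position: the blind forecast that the transition state would be late does not hold: this is a central transition state.

B: The forming bond?

A: On C1-O3: the blind forecast of 2.02 Å for C1-O3 at the transition state came out 0.08 Å too short, which counts as a hit.

B: And the breaking one?

A: On C8-C1: the forecast of 2.15 Å for C8-C1 came out 0.43 Å too short.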